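Look first at which groups sit on the reacting atoms in the step as drawn: `O=[S@:8]1[CH2:5][CH:7]=[CH:1][C@@H:9](c2cccc(Cl)c2)[O:4]1>>O=[S:8]=[O:4].Clc1cccc(/[CH:9]=[CH:1]\[CH:7]=[CH2:5])c1`. The step drawn here, read from left to right, is a retro-hetero-Diels-Alder loss of sulfur dioxide from a sultine to a diene. On the left stands one molecule, a six-membered ring built from S8, C5, C7, C1, C9 and O4. C9 carries a hydrogen and a benzene ring with a chlorine meta to the point of attachment, and it is bonded to O4 and C1. S8 carries a doubly bonded oxygen of its own, besides its single bonds to O4 and C5. C5 is a methylene group, and C7 and C1 are joined by a carbon-carbon double bond. On the right stand two molecules. One is sulfur dioxide, made of S8, O4 and the oxygen that S8 already carried. The other is a diene with a chain of four carbons in the order C9, C1, C7, C5, with the chlorophenyl ring on C9 and a methylene end at C5. Two bonds break, C5-S8 and C9-O4. C5-C7 rises to a double bond, C1-C9 rises to a double bond, and C7-C1 drops to a single bond. O4-S8 rises to a double bond. The new C1-C9 double bond is drawn cis, with the chlorophenyl ring and C7 on the same side. S8 and C9 are both drawn as stereocentres on the left, and neither is one on the right.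

The comparison is of electronic energies in the gas phase; one set of geometries, optimised at B3LYP-D3(BJ)/def2-SVP, serves both levels; reaction energies are differences between the separate, relaxed molecules of the two sides. This step's reaction energy is 5.2 kcal/mol at B3LYP/def2-SVP and 13.0 kcal/mol at B3LYP-D3(BJ)/def2-SVP; the shift is +7.8 kcal/mol. Among the 326 steps counted for this class, the median shift is +7.7 kcal/mol, with eight of ten between +6.0 kcal/mol and +8.9 kcal/mol; this step is among those counted and lies inside that span. As to a further step of the class, the estimate of the reaction energy at B3LYP-D3(BJ)/def2-SVP is the value at B3LYP/def2-SVP plus 7.7 kcal/mol, give or take 1.7 kcal/mol, as far as that span reaches from the median; that margin is on the change of level alone. On this step: 5.2 kcal/mol plus 7.7 kcal/mol gives 12.9 kcal/mol; the calculation at B3LYP-D3(BJ)/def2-SVP has 13.0 kcal/mol; 0.1 kcal/mol apart, inside the margin. The def2-SVP basis is too small for the bonds of oxidised sulfur. For steps of this kind the more reliable ωB97M-V/def2-TZVP puts the reaction energy about 6 kcal/mol lower than B3LYP-D3(BJ)/def2-SVP does, which would make it about +7 kcal/mol for this step.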